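`C=CC[N:6]=[N+:1]=[N-:4].FC(F)(F)[C:2]#[CH:9]`

Which bonds have to be made, and which broken, between N6, N4, C2 and C9 in `C=CC[N:6]=[N+:1]=[N-:4].FC(F)(F)[C:2]#[CH:9]>>C=CC[n:6]1[n:1][n:4][c:2](C(F)(F)F)[cH:9]1`?

The step drawn here, read from left to right, is a 1,3-dipolar cycloaddition of an azide to an alkyne.

Two bonds have to be made: N6-C9 and N4-C2. Each joins a nitrogen of the azide to a carbon of the alkyne. No bond has to be broken: every pair of atoms bonded in the two reactants as drawn is still bonded in the product.

What does the azide bring to these bonds? `C=CC[N:6]=[N+:1]=[N-:4]` holds a chain of three nitrogens, N6, N1 and N4. N6 carries the allyl group through its methylene carbon. N1 is the middle atom, with a formal plus charge and a double bond drawn to each neighbour. N4 is the open end of the chain, with a formal minus charge. The carbon-carbon double bond of the allyl group stands apart from the chain of nitrogens, and it is drawn unchanged in the product.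

What does the alkyne bring? `FC(F)(F)[C:2]#[CH:9]` has two carbons, C2 and C9, joined by the triple bond C9-C2. C2 bears the trifluoromethyl group, and C9 bears one hydrogen, which makes this a terminal alkyne.

Which nitrogen meets which carbon? As drawn, N6, with the allyl group, meets C9, with the hydrogen. N4, with no substituent, meets C2, with the trifluoromethyl group.

What is new in the product? `C=CC[n:6]1[n:1][n:4][c:2](C(F)(F)F)[cH:9]1` has a five-membered ring of N6, N1, N4, C2 and C9, closed by N6-C9 and N4-C2. It is a neutral molecule, and the formal charges of the azide are gone. N1-N4 and C9-C2 are now bonds of this ring.

Both barriers count from the separated molecules, at B3LYP-D3(BJ)/def2-SVP, with geometries and harmonic frequencies of that level, as ideal gases at 298.15 K and 1 atm each; in this class two molecules meet at the saddle point.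

From electronic to Gibbs free energy a barrier adds three changes: zero-point energy, thermal enthalpy, and entropy times minus the temperature.

A correction of +12.6 kcal/mol leads from 10.5 kcal/mol in electronic energy to 23.1 kcal/mol in free energy.

By itself the entropy term is +12.2 kcal/mol: two molecules that moved freely are one unit at the saddle point, and that motion is now vibration.

In the 132 reactions counted for this class the median correction is +12.4 kcal/mol, four in five from +11.5 kcal/mol to +14.1 kcal/mol; here it lies inside that range.

Adding 12.4 kcal/mol to the electronic barrier of each of these reactions gave the one in free energy to within 1.7 kcal/mol in at least four cases in five: the margin to keep.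

Here: 10.5 kcal/mol plus 12.4 kcal/mol makes 22.9 kcal/mol, against 23.1 kcal/mol computed: 0.2 kcal/mol apart, inside the margin.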